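Bonds to keep track of in `C[C:5]1(C)[C:6](=O)[O:4][C@H:8]1c1ccc([N+](=O)[O-])cc1>>C[C:5](C)=[CH:8]c1ccc([N+](=O)[O-])cc1.O=[C:6]=[O:4]`: C5-C6 breaks, C8-O4 breaks, C5-C8 rises to a double bond and O4-C6 rises to a double bond. As drawn, from left to right, this step is a loss of carbon dioxide from a beta-lactone ([2+2] cycloreversion to an alkene).

Now the bookkeeping, for when I come back to this. The reactant `C[C:5]1(C)[C:6](=O)[O:4][C@H:8]1c1ccc([N+](=O)[O-])cc1` holds a four-membered ring, and going round it the atoms run C5, C6, O4, C8 and back to C5. Two bonds break, and no bond forms between atoms that were apart in the reactant. The pairs that end up doubly bonded, C5 with C8 and O4 with C6, are already neighbours in the ring. The four ring bonds divide into two opposite pairs: C5-C6 and C8-O4 go, while C5-C8 and O4-C6 stay and each gains double-bond character.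

Atom by atom, then. C5 is a quaternary carbon: it carries two methyl groups and has C6 and C8 as its ring neighbours. C6 is the carbonyl carbon of the lactone, doubly bonded to an unlabelled oxygen outside the ring and singly bonded to O4 and C5. O4 is the ring oxygen of the ester group, sitting between C6 and C8. C8 is the stereocentre as drawn: it carries one hydrogen and a para-nitrophenyl group, so it is a benzylic carbon bonded to O4. The nitro group stands on the benzene ring, para to the ring carbon attached to C8.

So the two bonds that go are different in kind. C5-C6 is a carbon-carbon bond joining the dimethyl-bearing carbon to the carbonyl carbon. C8-O4 is a carbon-oxygen bond joining the benzylic carbon to the ester oxygen.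

One molecule goes in and two come out. The alkene `C[C:5](C)=[CH:8]c1ccc([N+](=O)[O-])cc1` has C5 still bearing its two methyl groups and C8 still bearing its hydrogen and the para-nitrophenyl group, with a double bond between the two carbons and no stereocentre left as drawn. The other product, `O=[C:6]=[O:4]`, has C6 at its centre, with O4 on one side and the formerly unlabelled carbonyl oxygen on the other.

At B3LYP-D3(BJ)/def2-SVP in the gas phase: electronic energies, counted from the minimum at the reactant end of the path; a bond's progress is the share made of its change in Wiberg bond order between the path's two ends. The barrier comes to 39.2 kcal/mol, the reaction energy to -16.8 kcal/mol. At the saddle point C5-C6 measures 1.76 Å (bond order 0.57) and C8-O4 measures 2.19 Å (bond order 0.18). 58%: so far, on the mean, the two breaking bonds have come at the saddle point; over 142 steps of the class, computed alike, the median is 59%, and the middle eight tenths run from 57% to 60%: this step lies at the lower edge of that span, within a point of its end. These steps split at their median reaction energy, -14.7 kcal/mol: the more downhill half has its saddle points at a median of 59%, the other half at 59%: within a point of each other: in this class the two halves do not part; this step is of the more downhill half. Beside two other classes computed alike, from the most downhill on, each with its median reaction energy and the median of how far the bonds have come at its saddle points: an epoxidation of an alkene by a peracid (the Prilezhaev reaction), 120 steps: -52.6 kcal/mol, 28%; this step's class, 142 steps: -14.7 kcal/mol, 59%; a 1,5-shift of an acyl group between the two oxygens of an enol ester of a 1,3-dicarbonyl compound, 73 steps: +0.3 kcal/mol, 50%. Over the steps of this step's class the bond in C5-C6's place is the further along at the saddle point in 0 of every 100, the one in C8-O4's place in 98; in 2 the two are level or no call can be made; in this step C8-O4 is the further along. Within 2 points of the median of this step's class: there lie eight of ten or more of its steps, and so much a next step of the class has to allow for.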